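Bonds to make and break, by atom label, in this reaction: `[CH2:9]=[N+:7]=[N-:4].COB(OC)/[CH:6]=[CH:5]/C>>COB(OC)[C@@H:6]1[CH2:9][N:7]=[N:4][C@H:5]1C`. The step drawn here, read from left to right, is a 1,3-dipolar cycloaddition of a diazo compound to an alkene. On the left stand two molecules. Diazomethane is a three-atom chain: C9 is a methylene carbon double-bonded to N7, which carries the formal plus charge, and N7 is double-bonded to the terminal N4, which carries the formal minus charge. The other molecule is an alkene with C6 and C5 joined by the double bond. C6 carries one hydrogen and a boron atom, and that boron has two methoxy groups. C5 carries one hydrogen and a methyl group. The boron group and the methyl group are trans across the double bond. On the right stands one molecule, a five-membered ring of three carbons and two nitrogens, in the order C6, C9, N7, N4, C5. C9-C6 forms, and N4-C5 closes the ring. Nothing drawn breaks outright: C9-N7 drops to a single bond, and C6-C5 drops to a single bond. N7 and N4 are doubly bonded in the ring and carry no formal charge there. C6 and C5 are both stereocentres on the right. A reaction energy is the difference between the separate, relaxed molecules of the two sides; the geometries come from B3LYP-D3(BJ)/def2-SVP and stay the same at both levels; electronic energies in the gas phase are used throughout. The reaction energy of this step is -34.3 kcal/mol at M06-2X/def2-TZVP, -37.9 kcal/mol at ωB97M-V/def2-TZVP; that is a shift of -3.6 kcal/mol. Within the class, over 719 counted steps, the median shift is -4.3 kcal/mol and eight of ten fall between -4.9 kcal/mol and -3.6 kcal/mol; among those counted, this step lies at the upper end of that span. Given a further step of the class, the class's rule gives its reaction energy at ωB97M-V/def2-TZVP as the one at M06-2X/def2-TZVP less 4.3 kcal/mol, usually to within 0.7 kcal/mol (how far the span above reaches from its median); it is the shift's spread that the margin measures: how near either level comes to the true value is another matter. Worked on this step, -34.3 kcal/mol less 4.3 kcal/mol makes -38.6 kcal/mol; the calculation at ωB97M-V/def2-TZVP has -37.9 kcal/mol; the difference, 0.7 kcal/mol, is inside the margin.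

How often such an estimate holds was counted on some computed cases of the class; for further cases it may hold less often.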